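Let us put the two reactants side by side on the board: `C=[CH:9]/[CH:1]=[C:4](/N)[O:7]C` and `C=[CH:9]/[CH:1]=[C:4](/N)[O:7]O`. In both, C4 carries an amino group and O7, C4 is doubly bonded to C1, and C1 is singly bonded to C9, which is one carbon of a terminal vinyl group. The one thing we change is the group on O7: methyl in one reactant, hydroxy in the other. O7 is itself a reacting atom.

What has to happen can be read from `C=[CH:9]/[CH:1]=[C:4](/N)[O:7]C>>C=[CH:9][O:7]C.N[C:4]#[CH:1]`. C9-O7 forms, C1-C9 breaks, C4-O7 breaks. The four reacting atoms C9, C1, C4 and O7 make up a ring at the transition state. On the product side we have two molecules, `C#CN` in both cases, plus `C=COC` or `C=COO`.

What would one expect from the structures alone? The forecaster reasoned that the methoxy oxygen would donate a lone pair into the carbon framework of the reactant and that this donation would have to be given up at the saddle point. It reasoned that the hydroperoxy oxygen would donate less, since its lone pairs should repel those of the neighbouring oxygen. The forecaster thought that the same repulsion would weaken the bond from this oxygen to carbon and that it would make the oxygen a more willing partner for its new bond. It expected a contact between the hydroperoxy hydrogen and the amino nitrogen to add something to the hydroxy barrier. The forecaster judged that the weakened bond and the raised lone pairs would count for more.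

Now we need energies, and a convention for them: what follows is electronic energy at B3LYP-D3/TZVP in the gas phase wherever nothing else is named, with each barrier counted from the reactant as the data set optimised it on its own. The energies are the RGD1 data set's own, at B3LYP-D3/TZVP; the set assigned each saddle point to its reaction with a trained classifier and reports no path followed from any of them at a DFT level; bond orders and charges are ours, at B3LYP-D3(BJ)/def2-SVP on the data set's geometries. For the effect of the change the calculation gives this much: the barrier in electronic energy at B3LYP-D3/TZVP in the gas phase (above the reactant as the data set optimised it on its own) of the hydroxy member lies 8.6 kcal/mol below that of the methyl member. On which of the two comes out below: the blind forecast that the hydroxy member would have the lower barrier holds: the barrier in electronic energy at B3LYP-D3/TZVP in the gas phase (above the reactant as the data set optimised it on its own) for the hydroxy member, 87.9 kcal/mol, is lower than that for the methyl member, 96.5 kcal/mol. On the size of the gap: the blind forecast of 3.0 kcal/mol for the gap by which the hydroxy member would lie below the other, both barriers taken in electronic energy at B3LYP-D3/TZVP in the gas phase (above the reactant as the data set optimised it on its own), came out 5.6 kcal/mol too small.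

Next, where the step comes out in energy: the reaction energy in electronic energy at B3LYP-D3/TZVP in the gas phase (between the molecules of the two sides, each as the data set optimised it on its own) for the hydroxy member, 47.7 kcal/mol, is higher than that for the methyl member, 45.8 kcal/mol.

Now the two saddle points, bond by bond, and one definition beforehand: by bond order is meant the Wiberg bond order in the IAO basis, at B3LYP-D3(BJ)/def2-SVP on the data set's geometries. The changed group stands on O7. We ask about the two bonds of O7. For the breaking one the calculation gives C4-O7 measuring 2.26 Å at the transition state of the methyl member and C4-O7 measuring 2.29 Å at the transition state of the hydroxy member. Within the methyl case, at the transition state of the methyl member, C9-O7 is less advanced than C4-O7, and at the transition state of the methyl member, C9-O7 is further along than C1-C9. Within the hydroxy case, C4-O7 is further along than C1-C9 at the transition state of the hydroxy member, and at the transition state of the hydroxy member, C1-C9 is less advanced than C9-O7. On position, the transition state is central in both members. Across the pair, the two members are about the same in the C1-C9 distance, the mean share of their change in bond order that the three forming and breaking bonds have made and the synchronicity, all at the transition state.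

That leaves the forming bond to O7, where the calculation finds that C9-O7 at the transition state of the hydroxy member, 1.60 Å, is shorter than that bond at the transition state of the methyl member, 1.68 Å. Does this distance go along with the barrier here?

In this pair the lower barrier in electronic energy at B3LYP-D3/TZVP in the gas phase goes with the shorter C9-O7 distance at the transition state.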